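`CC(C)(c1ccc(F)cc1)[C:1]#[CH:5].Cl[B:9](Cl)[Cl:2]`

Before any number, what exactly is on the page? C5 is the end of the alkyne and carries one hydrogen. C1 carries a quaternary carbon with two methyl groups and a fluorophenyl ring. B9 carries three chlorine atoms, and Cl2 is the one that travels. The reaction as drawn is `CC(C)(c1ccc(F)cc1)[C:1]#[CH:5].Cl[B:9](Cl)[Cl:2]>>CC(C)(c1ccc(F)cc1)/[C:1](=[CH:5]/[B:9](Cl)Cl)[Cl:2]`. As drawn, from left to right, this step is a haloboration of an alkyne, boron and the halogen adding to one side over four centres. Two bonds form, C5-B9 and C1-Cl2, and B9-Cl2 breaks.

What has to be known? How high is the saddle point between these two sides, what is the reaction energy, and how much does each number depend on the level at which it is counted? The saddle point and the minima on both sides were optimised at B3LYP-D3(BJ)/def2-SVP in the gas phase, and each further level named here is a single point on those geometries.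

Unless something else is named, barriers are counted from the separated molecules and given in electronic energy, in the gas phase, at B3LYP-D3(BJ)/def2-SVP. How high, then, is the saddle point? The calculation gives a barrier that comes to 5.3 kcal/mol in electronic energy above the separated molecules at B3LYP-D3(BJ)/def2-SVP in the gas phase. And what separates the two sides? Here the answer is a reaction energy that comes to -23.8 kcal/mol in electronic energy between the separate, relaxed molecules of the two sides at B3LYP-D3(BJ)/def2-SVP in the gas phase.

One level settles nothing for a sceptic, so the same geometries go to another basis set. What does B3LYP-D3(BJ)/def2-TZVP return? On those geometries the answer is a barrier that comes to 9.4 kcal/mol in electronic energy above the separated molecules at B3LYP-D3(BJ)/def2-TZVP//B3LYP-D3(BJ)/def2-SVP in the gas phase. In electronic energy in the gas phase, the change from B3LYP-D3(BJ)/def2-SVP to B3LYP-D3(BJ)/def2-TZVP//B3LYP-D3(BJ)/def2-SVP raises the barrier, counted from the separated molecules, by 4.1 kcal/mol. Beside that barrier stands a reaction energy that comes to -20.0 kcal/mol in electronic energy between the separate, relaxed molecules of the two sides at B3LYP-D3(BJ)/def2-TZVP//B3LYP-D3(BJ)/def2-SVP in the gas phase.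

Does the answer change with another functional on that basis set? PBE0-D3(BJ)/def2-TZVP brings a barrier that comes to 6.3 kcal/mol in electronic energy above the separated molecules at PBE0-D3(BJ)/def2-TZVP//B3LYP-D3(BJ)/def2-SVP in the gas phase. Its counterpart for the two sides is a reaction energy that comes to -24.3 kcal/mol in electronic energy between the separate, relaxed molecules of the two sides at PBE0-D3(BJ)/def2-TZVP//B3LYP-D3(BJ)/def2-SVP in the gas phase.

What of B3LYP/6-31G(d)? On the same geometries it comes out with a barrier that comes to 13.2 kcal/mol in electronic energy above the separated molecules at B3LYP/6-31G(d)//B3LYP-D3(BJ)/def2-SVP in the gas phase. In electronic energy in the gas phase, the change from B3LYP-D3(BJ)/def2-SVP to B3LYP/6-31G(d)//B3LYP-D3(BJ)/def2-SVP raises the barrier, counted from the separated molecules, by 7.9 kcal/mol. For the two sides, the same level has a reaction energy that comes to -16.5 kcal/mol in electronic energy between the separate, relaxed molecules of the two sides at B3LYP/6-31G(d)//B3LYP-D3(BJ)/def2-SVP in the gas phase.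

One name remains to be checked, M06-2X/6-311+G(d,p). What does it say of the two sides? It assigns them a reaction energy that comes to -19.2 kcal/mol in electronic energy between the separate, relaxed molecules of the two sides at M06-2X/6-311+G(d,p)//B3LYP-D3(BJ)/def2-SVP in the gas phase. And of the saddle point? On those geometries it delivers a barrier that comes to 10.6 kcal/mol in electronic energy above the separated molecules at M06-2X/6-311+G(d,p)//B3LYP-D3(BJ)/def2-SVP in the gas phase. In electronic energy in the gas phase, the change from B3LYP-D3(BJ)/def2-SVP to M06-2X/6-311+G(d,p)//B3LYP-D3(BJ)/def2-SVP raises the barrier, counted from the separated molecules, by 5.3 kcal/mol.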